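`C=C/[CH:4]=[N+:8](/C)[O-:1].FC(F)(F)C[C:7]#[CH:3]>>C=C[C@@H:4]1[N:8](C)[O:1][CH:3]=[C:7]1CC(F)(F)F` is the trifluoromethyl member; `C=C/[CH:4]=[N+:8](/C)[O-:1].FC[C:7]#[CH:3]>>C=C[C@@H:4]1[N:8](C)[O:1][CH:3]=[C:7]1CF` is the fluoro member. The pair shown is made of two reactions of a single class: from left to right as drawn, a 1,3-dipolar cycloaddition of a nitrone to an alkyne each time.

Left-hand side: both members start from the same nitrone. N8 carries a methyl group and a formal positive charge, and it is bonded to O1, which has the formal negative charge. N8 is also double-bonded to C4, and C4 bears a vinyl group. The partner in each member is a terminal alkyne: C3 is the end carbon, with its hydrogen, and C7 is the inner carbon, triple-bonded to C3.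

Right-hand side: one molecule in each member, with a five-membered ring running O1, N8, C4, C7, C3. The new bonds are C4-C7 and O1-C3, the same two in both members. C4-N8 drops to a single bond, and C7-C3 is drawn double on the right, triple on the left. The formal charges on N8 and O1 are gone, and C4 is now a stereocentre.

The change between members sits on the methylene carbon attached to C7: the trifluoromethyl member has a trifluoromethyl group there, the fluoro member a single fluorine. On both sides that methylene stands next to C7, outside the ring on the right, which puts the changed group two bonds from C7.

Reactants and products keep the structures optimised at B3LYP-D3(BJ)/def2-SVP, at whichever level their energy is computed; gas phase and electronic energy are common to the four reaction energies; one definition serves both members: right-hand side less left-hand side, taken between the separate, relaxed molecules of the two sides; lower means further towards the negative; at 1.0 kcal/mol or less apart, two reaction energies are too close to call.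

At B3LYP-D3(BJ)/def2-SVP, -45.6 kcal/mol is computed as the reaction energy of the trifluoromethyl member, -46.1 kcal/mol as that of the fluoro member; the two differ by 0.5 kcal/mol: too close to call.

Taken at B3LYP-D3(BJ)/def2-TZVP, the reaction energy is -37.4 kcal/mol in the trifluoromethyl member's case and -38.8 kcal/mol in the fluoro member's; the fluoro member's reaction energy is the lower of the two, by 1.4 kcal/mol.

The fluoro member's reaction energy less the trifluoromethyl member's equals the energy of an exchange on paper, in which the fluoro member's reaction runs forwards and the trifluoromethyl member's backwards.

As the level changes, the trifluoromethyl member's reaction energy shifts by +8.2 kcal/mol, the fluoro member's by +7.3 kcal/mol; with its sign, the difference is -0.5 kcal/mol before and -1.4 kcal/mol after the change, 0.9 kcal/mol apart.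

For this class the count runs over 301 pairs, which draw on 307 reactions: signs aside, the median is 7.6 kcal/mol for a reaction energy's shift and 0.6 kcal/mol for a difference's change, and 1.0 kcal/mol bounds the change in eight pairs out of ten; of 193 pairs with a lower member at B3LYP-D3(BJ)/def2-SVP, that member is still the lower at B3LYP-D3(BJ)/def2-TZVP in 177, the other one in none, and the call is too close in 16; this pair was itself counted.

Given a further pair from this class, no correction is applied: the difference at B3LYP-D3(BJ)/def2-SVP is taken over at B3LYP-D3(BJ)/def2-TZVP, and eight times out of ten that misses by 1.0 kcal/mol or less; of the 193 ranked pairs the ranking survives in 177; one reaction energy alone shifts by 7.6 kcal/mol in the median, at least double the 0.6 kcal/mol of a difference; whether either level is right in itself, these counts do not say.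

For this pair the rule is off by 0.9 kcal/mol, a miss within the 1.0 kcal/mol that covers eight pairs in ten; at B3LYP-D3(BJ)/def2-SVP no lower member can be named, while at B3LYP-D3(BJ)/def2-TZVP the fluoro member lies lower.

How often such an estimate holds was counted on some computed cases of the class; for further cases it may hold less often.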